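What does it take to hand a hydroxyl group from one carbon to another when the two carbons are joined only through a single nitrogen? The reaction is `[H]/N=[C:7](/C)[N:6](N)[CH2:2][OH:5]>>N[N:6]=[CH2:2].[H]/N=[C:7](/C)[OH:5]`. In the reactant `[H]/N=[C:7](/C)[N:6](N)[CH2:2][OH:5]`, N6 carries three things: an amino group, the methylene carbon C2 with its hydroxyl oxygen O5, and the amidine carbon C7, which bears a methyl group and an imine nitrogen. In the products, O5 sits on C7, and N6 is doubly bonded to C2. So C7-O5 forms, N6-C7 breaks, C2-O5 breaks, and C2-N6 rises to a double bond. The reacting atoms C2, O5, C7 and N6 form a ring of four atoms at the transition state.

Before any number is trusted, its origin has to be known. The RGD1 data set gives the saddle point and the energies: electronic energies at B3LYP-D3/TZVP in the gas phase, each side as the set optimised it, each molecule on its own. Ours, on the set's geometries, are the bond orders (Wiberg, IAO basis) and the IAO charges, at B3LYP-D3(BJ)/def2-SVP. The set assigned the saddle point to this reaction with a trained classifier, and it reports no path followed from it at a DFT level.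

How long are the three forming and breaking bonds at the saddle point? The optimised structure has 1.88 Å for C7-O5 and 1.83 Å for N6-C7 and 2.00 Å for C2-O5 at the transition state. Lengths of different kinds of bond are awkward to set against each other, and the bond orders are the next thing to ask for. Here the bond order of C2-O5 at the transition state, 0.36, is smaller than that of N6-C7, 0.50. What of the new bond to oxygen? It shows a bond order of 0.44 for C7-O5 at the transition state. And the bond inside the ring that is kept has a bond order of 1.51 for C2-N6.

How far has each come, as a share of its own change? For the departing oxygen, C2-O5 has made 63% of its change in bond order, while for its arrival C7-O5 has made 42% of its change in bond order. On these two, C2-O5 is further along than C7-O5 at the transition state. For the carbon-nitrogen bond that is given up, N6-C7 has made 55% of its change in bond order at the transition state. Which side does the saddle point look like? In the calculation, on average the three forming and breaking bonds stand at 53% of their change in bond order, and the transition state is central.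

How high is the climb? The data set reports a barrier of 72.2 kcal/mol above the reactant. How do the two sides compare? The step has an 11.0 kcal/mol reaction energy. What remains to ask is the way back, and for it there is a reverse barrier above the separate products that comes to 61.1 kcal/mol.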